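`CO[CH:3]=[CH2:5].O=[N+]([O-])c1cccc([C:6](=[O:7])[O:2][OH:4])c1>>CO[C@@H:3]1[CH2:5][O:4]1.O=[N+]([O-])c1cccc([C:6]([OH:7])=[O:2])c1`

`[CH2:5]=[CH2:3].O=[N+]([O-])c1cccc([C:6](=[O:7])[O:2][OH:4])c1>>[CH2:5]1[CH2:3][O:4]1.O=[N+]([O-])c1cccc([C:6]([OH:7])=[O:2])c1`

Read from left to right, both reactions drawn here are of one class: each is an epoxidation of an alkene by a peracid (the Prilezhaev reaction).

In both the methoxy member and the hydrogen member the oxidant is meta-nitroperbenzoic acid: a benzene ring with a nitro group and, meta to it, the peracid carbon C6. C6 carries a double bond to O7 and a single bond to O2; O2 is joined to O4, and O4 holds the hydrogen H4. The same bond changes take place in both reactions. The O4-O2 bond breaks, and so does the O4-H4 bond. O4 forms new bonds to both alkene carbons, C5-O4 and C3-O4. The former H4 is bonded to O7 in the product, through the new bond H4-O7. The alkene bond C5-C3 drops to a single bond. O2-C6 rises to a double bond and C6-O7 drops to a single bond.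

The alkene is where the two reactions differ. In the methoxy member it is methyl vinyl ether, and in the hydrogen member it is ethylene. C5 is a methylene end in both. The one group that is changed stands on C3: a methoxy group in the methoxy member, a hydrogen in the hydrogen member. C3 gains a bond to O4, so the changed group sits directly on an atom that reacts.

The alkene becomes an epoxide, a three-membered ring of two carbons and one oxygen. The methoxy member gives the epoxide with a methoxy group on one ring carbon, and the hydrogen member gives plain ethylene oxide. The other product in both is meta-nitrobenzoic acid.

The geometries come from B3LYP-D3(BJ)/def2-SVP for both levels; the numbers compared are electronic energies in the gas phase; a gap is called only where it is larger than 1.0 kcal/mol; the two barriers have the same kind of zero: the separated molecules.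

The methoxy member comes to a barrier of 6.7 kcal/mol at B3LYP-D3(BJ)/def2-SVP, the hydrogen member to one of 13.4 kcal/mol; the gap is 6.7 kcal/mol, and the lower barrier is the methoxy member's.

At ωB97M-V/def2-TZVP the barrier is 18.3 kcal/mol for the methoxy member and 23.3 kcal/mol for the hydrogen member, a gap of 5.0 kcal/mol with the methoxy member as the lower.

With the change of level the methoxy member's barrier moves by +11.6 kcal/mol and the hydrogen member's by +9.9 kcal/mol; the gap between the two, counted as the hydrogen member's barrier less the methoxy member's, changes from +6.7 kcal/mol to +5.0 kcal/mol, by 1.7 kcal/mol.

With 474 pairs of 397 reactions of this class counted, the sizes of the moves have these medians: 11.5 kcal/mol for a barrier, 0.7 kcal/mol for a gap; for eight of ten gaps the move is 1.3 kcal/mol or less; the order that is called at B3LYP-D3(BJ)/def2-SVP, in 354 pairs, stands at ωB97M-V/def2-TZVP in 334, is turned round in 2 and is too close to call in 18; this pair is one of those counted.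

For a further pair of this class, the gap at ωB97M-V/def2-TZVP is estimated as the gap at B3LYP-D3(BJ)/def2-SVP, plus or minus 1.3 kcal/mol in eight cases of ten; the barriers themselves move at least twice as far: 11.5 kcal/mol in the median against 0.7 kcal/mol; these numbers are on the change of level alone, not on how true either level is.

The gap of this pair moves by 1.7 kcal/mol, which lies beyond the 1.3 kcal/mol that covers eight cases of ten; the order of the two holds, with the methoxy member the lower at B3LYP-D3(BJ)/def2-SVP as at ωB97M-V/def2-TZVP.

How often such an estimate holds was counted on some computed cases of the class; for further cases it may hold less often.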